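`C[CH:6]=[C:2]=O.O=[C:1]=[CH:5]F`

Look at one atom with me, C5: in `O=C=CF` it carries a fluoro group, in `O=C=CC(F)(F)F` a trifluoromethyl group, and that is the single change between the two reactions. Each of these molecules meets `CC=C=O`, and you can read the whole step here: `C[CH:6]=[C:2]=O.O=[C:1]=[CH:5]F>>C[C@H:6]1[C:2](=O)[C@H:5](F)[C:1]1=O`. The trifluoromethyl member runs the same way, with its group in place of the fluorine. The product is a ring of four carbon atoms.

Where does the group sit? On C5 itself, an atom that gains a bond. Two bonds form, C2-C5 and C6-C1. That leaves you two open questions. What does the change do to the barrier? And what becomes of each new bond at the transition state?

The level is ωB97M-V/def2-TZVP//B3LYP-D3(BJ)/def2-SVP in the gas phase and the energies are given in electronic energy, unless something else is named; a barrier is counted from the separated molecules. In the calculation, going from the trifluoromethyl member to the fluoro member lowers the barrier in electronic energy above the separated molecules at ωB97M-V/def2-TZVP//B3LYP-D3(BJ)/def2-SVP in the gas phase by 8.0 kcal/mol, from 15.8 kcal/mol to 7.8 kcal/mol.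

Now go to the transition state of each member, and begin at the atom that carries the group. How long is C2-C5 there? C2-C5 at the transition state of the trifluoromethyl member, 2.55 Å, is shorter than that bond at the transition state of the fluoro member, 2.76 Å. You need one definition now: by bond order is meant the Wiberg bond order in the IAO basis, at B3LYP-D3(BJ)/def2-SVP. How far has C2-C5 come? The share of its change in bond order that C2-C5 has made at the transition state of the trifluoromethyl member, 20%, is larger than that at the transition state of the fluoro member, 9%.

Now turn to the other new bond. How long is C6-C1? C6-C1 at the transition state of the trifluoromethyl member, 1.66 Å, is shorter than that bond at the transition state of the fluoro member, 1.82 Å. And how far has it come? The share of its change in bond order that C6-C1 has made at the transition state of the fluoro member, 57%, is smaller than that at the transition state of the trifluoromethyl member, 77%.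

Now read each member on its own. Which of its two new bonds has come further? At the transition state of the fluoro member, C6-C1 is further along than C2-C5, and at the transition state of the trifluoromethyl member, C6-C1 is further along than C2-C5. Where on the path does each transition state stand? The transition state of the fluoro member is early, and the transition state of the trifluoromethyl member is central.

Where does each step end? The reaction energy in electronic energy between the separate, relaxed molecules of the two sides at ωB97M-V/def2-TZVP//B3LYP-D3(BJ)/def2-SVP in the gas phase for the trifluoromethyl member, -26.4 kcal/mol, is higher than that for the fluoro member, -36.2 kcal/mol.

The geometries come with barriers of their own: the barrier in electronic energy above the separated molecules at B3LYP-D3(BJ)/def2-SVP in the gas phase for the trifluoromethyl member, 12.6 kcal/mol, is higher than that for the fluoro member, 4.3 kcal/mol.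

Does the C6-C1 distance go along with the barrier here? In this pair the lower barrier in electronic energy above the separated molecules at ωB97M-V/def2-TZVP//B3LYP-D3(BJ)/def2-SVP in the gas phase goes with the longer C6-C1 distance at the transition state.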